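Which bonds have to be made in `C[CH:2]=[C:6]=O.C[Si](C)(C)OC[CH:4]=[O:9]>>C[Si](C)(C)OC[C@@H:4]1[C@H:2](C)[C:6](=O)[O:9]1`? C2-C4 and C6-O9 are the two new ones. C2-C6 drops to a single bond, C4-O9 drops to a single bond, and nothing breaks outright. The step drawn here, read from left to right, is a [2+2] cycloaddition of a ketene with a carbonyl compound to a beta-lactone.

Now you take the molecules one at a time. What is `C[CH:2]=[C:6]=O`? It is the ketene, a chain of three carbons ending in an oxygen. C6 stands between two double bonds, one to C2 and one to the oxygen of the ketene. That oxygen has no label, and you will find it on C6 again in the product, as the carbonyl oxygen. C2 carries a methyl group and one hydrogen.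

And what is `C[Si](C)(C)OC[CH:4]=[O:9]`? It is the carbonyl compound, an aldehyde. C4 is the aldehyde carbon: O9 is double-bonded to it, one hydrogen sits on it, and a methylene group is its third neighbour. That methylene group carries an ether oxygen, and the oxygen is bonded to a silicon with three methyl groups, a trimethylsilyl group. Count along the chain from C4 and you reach the silicon in three bonds.

Now look at the product, `C[C@@H:2]1[C:6](=O)[O:9][C@@H:4]1CO[Si](C)(C)C`. It holds a four-membered ring of three carbons and one oxygen. Go round it by the labels: C2 is bonded to C4, C4 to O9, O9 to C6, and C6 back to C2. O9 is now the ring oxygen, and C6 bears the carbonyl oxygen outside the ring, so the ring is a lactone.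

What joins the two partners? Each new bond does: C2-C4 links carbon to carbon, and C6-O9 links carbon to oxygen. What do the reacting atoms bear in the product? C2 still has its methyl group and its hydrogen. C4 still has its hydrogen and the methylene group with the silyl ether. Each of these two carbons now has four different neighbours, and the product is drawn with a defined stereocentre at both.

At B3LYP-D3(BJ)/def2-SVP in the gas phase: electronic energies, counted from the complex of the two partners; a bond's progress is the share made of its change in Wiberg bond order between the path's two ends. The step has a barrier of 25.2 kcal/mol and a reaction energy of -27.9 kcal/mol. The saddle point has C2-C4 at 2.39 Å (bond order 0.30) and C6-O9 at 1.71 Å (bond order 0.50). 39%: so far, on the mean, the two forming bonds have come at the saddle point; over 342 steps of the class, computed alike, the median is 34%, and the middle eight tenths run from 29% to 41%: this step lies inside that span. Cut in two at their median reaction energy, -30.7 kcal/mol, these steps part so: the more downhill half has its saddle points at a median of 32%, the other half at 36%: 4 points apart, the more downhill half the less far along, but step by step the tie is weak (a correlation of +0.33 between reaction energy and progress; under +0.50): in this class the two halves do not part clearly; this step is of the less downhill half. Three classes, computed alike and ordered by their median reaction energies, each with that median and, behind it, the median of how far the bonds have come at its saddle points: an intramolecular Diels-Alder reaction, 166 steps: -36.3 kcal/mol, 35%; this step's class, 342 steps: -30.7 kcal/mol, 34%; an ester pyrolysis (syn elimination of an acid from a carboxylic or carbonic ester), 54 steps: +9.6 kcal/mol, 53%. A next step of this step's class has 7 points to allow for around the class's median: eight of ten or more of its steps keep within that.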